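The forecaster thought first of the ethyl group on the enol carbon. The step as drawn is `[H]/[N:4]=[N:3]/[C:7](C)=[C:1](/O)[CH2:5]C>>[H]/[O+]=[C-:1]/[C:7](C)=[N:3]\[NH:4][CH2:5]C`. On the left, C1 bears the hydroxyl group and the ethyl group and stands double-bonded to C7, which carries a methyl group and the azo chain of N3 and N4. On the right, the ethyl group stands on N4, and C1 is drawn with a negative formal charge beside an oxygen with a positive one.

What must change? C5-N4 forms and C5-C1 breaks. C1-C7 drops to a single bond, N3-N4 drops to a single bond, and C7-N3 rises to a double bond, as does the bond from C1 to oxygen in the drawing. At the transition state the reacting atoms form a ring of five atoms.

How high should the climb be? The forecaster reasoned that nothing arrives to compensate C1 for the carbon substituent it gives up. It expected a high-energy carbene as product, far uphill of the reactant. The forecaster judged a shift of a simple primary alkyl group to be orbitally disfavoured. It expected the transition state to pay for a largely broken carbon-carbon bond and a carbon-nitrogen bond only partly made. The forecaster thought that the lone pairs on the hydroxyl oxygen and on N4 would only trim the barrier. It guessed a figure for the barrier along these lines.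

What should the transition state look like? The forecaster reasoned that it should resemble the product of so uphill a step. It expected C5-C1 to be stretched past the point of half-breaking. It expected C5-N4 to be still long. It guessed a length for each of the two. The forecaster concluded that the transition state would be late.

How high is the climb in the calculation? Energies are given in electronic energy at ωB97M-V/def2-TZVP//B3LYP-D3(BJ)/def2-SVP in the gas phase, unless something else is named, and a barrier is counted from the minimum at the reactant end of the path. For this step, keeping the structures of the saddle point and of the minima on both sides as B3LYP-D3(BJ)/def2-SVP gave them, the barrier in electronic energy above the minimum at the reactant end of the path in the gas phase is 87.9 kcal/mol at B3LYP-D3(BJ)/def2-SVP, 93.7 kcal/mol at M06-2X/def2-TZVP and 92.6 kcal/mol at ωB97M-V/def2-TZVP. The blind forecast of 56.0 kcal/mol for the barrier in electronic energy above the minimum at the reactant end of the path at ωB97M-V/def2-TZVP//B3LYP-D3(BJ)/def2-SVP in the gas phase was 36.6 kcal/mol too low.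

Does anything lie between the two ends? The path has a single stage. And the product end of the path? The calculation finds a reaction energy of 39.8 kcal/mol in electronic energy between the minima at the two ends of the path at ωB97M-V/def2-TZVP//B3LYP-D3(BJ)/def2-SVP in the gas phase.

What of the bond that breaks? The optimised structures have a C5-C1 distance of 1.50 Å at the reactant end of the path and a C5-C1 distance of 2.21 Å at the transition state. The forecast of 2.15 Å for C5-C1 was 0.06 Å too short, which counts as a hit.

And the bond that forms? Along the path stand a C5-N4 distance of 1.46 Å at the product end of the path and a C5-N4 distance of 1.98 Å at the transition state. The forecast of 2.05 Å for C5-N4 was 0.07 Å too long, which counts as a hit.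

Where does the charge stand on the three atoms of the shift? By bond order is meant the Wiberg bond order in the IAO basis, by charge the IAO charge, at B3LYP-D3(BJ)/def2-SVP. C1 carries 0.23 e on C1 at the reactant end of the path and 0.01 e on C1 at the transition state. C5 carries -0.25 e on C5 at the reactant end of the path and -0.18 e on C5 at the transition state. N4 carries -0.34 e on N4 at the reactant end of the path and -0.24 e on N4 at the transition state.

How far have the bonds come at the saddle point? The structure there has C5-N4 with a bond order of 0.49 and C5-C1 with a bond order of 0.40. Around the frame come C1-C7 with a bond order of 1.45, N3-N4 with a bond order of 1.53 and C7-N3 with a bond order of 1.32. C5-N4 stands at 50% of its change in bond order, and C5-C1 stands at 63% of its change in bond order. The two forming and breaking bonds have made 56% of their change in bond order on average, with a synchronicity of 0.88 at the transition state. The blind forecast that the transition state would be late does not hold: this is a central transition state.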